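Question: for the fragmentation `N[C:5](=O)/[CH:7]=[CH:6]\[C:2](N)=[N:3]/[H]>>N[CH:5]=O.N[C:2]#[N:3].[CH:7]#[CH:6]`, which bonds change, what does the saddle point look like, and how high is the barrier?

The reactant `N[C:5](=O)/[CH:7]=[CH:6]\[C:2](N)=[N:3]/[H]` is a chain of six reacting atoms. C5 is a carbonyl carbon that bears an amino group. C2 bears an amino group as well and is doubly bonded to N3, which holds H3. Between them stands the double bond C7-C6, drawn with the two carbon substituents on the same side. The products are `N[CH:5]=O`, `[N:3]#[C:2]N` and `[CH:7]#[CH:6]`. Reading the two sides against each other, C5-H3 forms, N3-H3 breaks, C2-C6 breaks and C5-C7 breaks. In the drawn products the bond between C2 and N3 is triple, and so is the bond between C7 and C6. The reacting atoms H3, N3, C2, C6, C7 and C5 close a ring of six atoms at the transition state.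

What would one expect from the structures alone? The forecaster pictured a single cyclic motion in which the hydrogen would go from nitrogen to the carbonyl carbon as both carbon-carbon single bonds give way. The forecaster reasoned that the geometry of the central alkene should keep the hydrogen close to the carbonyl carbon. The forecaster argued that the bond from nitrogen to hydrogen is polarised toward nitrogen, so that the hydrogen would move with partly protonic character. The forecaster thought the carbon-carbon bonds stiffer and their cleavage the costly part, so it reasoned that they would keep a good share of their bonding at the saddle point. It therefore expected N3-H3 to be further advanced than C2-C6. On the energy, the forecaster reasoned that cleaving two carbon-carbon bonds and making acetylene would leave the products much less stable than the reactant, and it expected a barrier above that of ordinary retro-ene reactions.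

Now the geometry. The calculation gives, for the saddle point, lengths of 1.19 Å for C5-H3 and 1.55 Å for N3-H3 and 1.81 Å for C2-C6 and 2.39 Å for C5-C7 at the transition state. On the bond from nitrogen to hydrogen: the forecast of 1.35 Å for N3-H3 came out 0.20 Å too short. On the carbon-carbon bond at the amidine end: the forecast of 2.05 Å for C2-C6 came out 0.24 Å too long.

How far has each bond come? In what comes next, by bond order is meant the Wiberg bond order in the IAO basis, by charge the IAO charge, at B3LYP-D3(BJ)/def2-SVP on the data set's geometries. For the hydrogen transfer the calculation finds that N3-H3 stands at 75% of its change in bond order at the transition state, and C5-H3 stands at 73% of its change in bond order. For the two carbon-carbon bonds it finds that C2-C6 stands at 44% of its change in bond order, and C5-C7 stands at 82% of its change in bond order. The two are unlike each other: the bond order of C5-C7 at the transition state, 0.17, is smaller than that of C2-C6, 0.57. C5-C7 keeps less of its bonding than the good share that the forecaster expected. On N3-H3 against C2-C6: the blind forecast that N3-H3 would be further along than C2-C6 at the transition state holds: at the transition state, N3-H3 is further along than C2-C6. Across the ring, on average the four forming and breaking bonds stand at 69% of their change in bond order at the transition state, and by the calculation this is a late transition state. How is the charge spread over the migrating hydrogen and its two partners? The calculation gives a charge of 0.15 e on H3 at the transition state, a charge of -0.39 e on N3 and a charge of 0.33 e on C5.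

Only now the energies: energies are given in electronic energy at B3LYP-D3/TZVP in the gas phase, unless something else is named, and a barrier is counted from the reactant as the data set optimised it on its own. The energies are the RGD1 data set's own, at B3LYP-D3/TZVP; the set assigned the saddle point to this reaction with a trained classifier and reports no path followed from it at a DFT level; bond orders and charges are ours, at B3LYP-D3(BJ)/def2-SVP on the data set's geometries. The calculation gives a barrier of 105.7 kcal/mol in electronic energy at B3LYP-D3/TZVP in the gas phase (above the reactant as the data set optimised it on its own). On this height: the blind forecast of 48.0 kcal/mol for the barrier in electronic energy at B3LYP-D3/TZVP in the gas phase (above the reactant as the data set optimised it on its own) came out 57.7 kcal/mol too low. For the two sides the calculation gives a reaction energy in electronic energy at B3LYP-D3/TZVP in the gas phase (between the molecules of the two sides, each as the data set optimised it on its own) that comes to 62.5 kcal/mol. For the way back, from three molecules to one, it gives a reverse barrier of 43.2 kcal/mol in electronic energy at B3LYP-D3/TZVP in the gas phase (above the separate products, each as the data set optimised it on its own).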